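The forecaster saw the structures, the bonds that change and what was asked, and it saw no number of any calculation. The reaction as drawn is `CC(C)c1ccc(Nc2nnc(-c3cccc4c[n:2]ccc34)c3ccccc23)cc1.Fc1ccc([CH2:5][Br:9])cc1>>CC(C)c1ccc(Nc2nnc(-c3cccc4c[n+:2]([CH2:5]c5ccc(F)cc5)ccc34)c3ccccc23)cc1.[Br-:9]`. As drawn, from left to right, this step is a displacement of halide from an alkyl halide by the ring nitrogen of a pyridine-type heteroarene. On the left stand two neutral molecules. N2 is one of four nitrogens in the substrate, and C5 of the fluorobenzyl bromide bears two hydrogens, Br9 and a benzene ring with fluorine para to it. On the right N2 carries a formal positive charge and is bonded to C5, while Br9 appears as a bromide anion. N2-C5 forms and C5-Br9 breaks.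

The forecaster reasoned that charge should separate as two neutral partners give an ion pair. With no solvent to stabilise that separation, the barrier was expected to be pushed up. The forecaster expected the aromatic ring to conjugate with the nearly planar carbon at the transition state, and that should lower the barrier. The forecaster judged the para fluorine to have opposing effects that would roughly cancel. The distant aryl group could help disperse the positive charge. The partners were expected to bind well to each other before reaction and should give up some of that stabilisation at the transition state. From these effects the forecaster inferred one value for the barrier. The forecaster pictured bromide advanced in leaving at the transition state, with C5-Br9 stretched relative to the reactant bromide. In the forecaster's view the benzylic transition state would be somewhat open, with the forming N2-C5 bond longer than the final bond.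

The numbers come from OrbMol v2, a neural network potential that learned from ωB97M-V/def2-TZVPD calculations; only one starting conformer was followed. Here the level is OrbMol v2 in the gas phase, energies are told in electronic energy and a barrier is measured from the complex of the two partners, save where something else is named. The reaction faces a 28.1 kcal/mol barrier. The blind forecast of 23.0 kcal/mol for the barrier came out 5.1 kcal/mol too low.

The geometry comes next. The bond orders are of Wiberg's kind from GFN2-xTB and the charges are GFN2-xTB charges, on the potential's geometries. Around C5 the calculation finds an angle N2-C5-Br9 of 164° at the transition state. The two changing bonds appear as N2-C5 with a bond order of 0.37 at the transition state and C5-Br9 with a bond order of 0.43. The bond to bromine shows a C5-Br9 distance of 1.96 Å at the reactant end of the path and a C5-Br9 distance of 2.57 Å at the transition state. The forecast of 2.50 Å for C5-Br9 came out 0.07 Å too short, which counts as a hit. The new bond shows an N2-C5 distance of 1.48 Å at the product end of the path and an N2-C5 distance of 1.94 Å at the transition state. The forecast of 2.05 Å for N2-C5 came out 0.11 Å too long, which counts as a hit.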